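`N/[N:7]=[C:4](/N)[CH2:3][CH:9]=O>>N[N:7]1[C@@:4](N)([CH:9]=O)[CH2:3]1` Of the bonds that form or break in this drawing, has the new bond from the amidine carbon to the formyl carbon come furthest at the transition state, or the bond between the methylene group and the formyl carbon? The reactant `N/[N:7]=[C:4](/N)[CH2:3][CH:9]=O` is an open chain: a hydrazone carbon bearing an amino group, then a methylene group, then an aldehyde. The product `N[N:7]1[C@@:4](N)([CH:9]=O)[CH2:3]1` holds a three-membered ring of one nitrogen and two carbons. C4-C9 forms, C3-N7 forms and C3-C9 breaks.

In the order reactant end of the path, transition state, product end, the bonds that change have these Wiberg orders (IAO basis, at B3LYP-D3(BJ)/def2-SVP): C4-C9 0.01, 0.77, 0.98; C3-N7 0.03, 0.43, 0.99; C3-C9 0.99, 0.82, 0.02; C4-N7 1.75, 1.19, 0.92. The formyl group leaves the methylene carbon and arrives at the former hydrazone carbon, and among the bonds that form or break the one furthest along at the transition state is C4-C9, which forms, at 79% of its change in bond order; the one least far along is C3-C9, which breaks, at 18%. A synchronicity of 1 would mean that the bonds that form or break (C4-C9, C3-N7 and C3-C9) have all gone through the same share of their change in bond order at the transition state; it is 0.65, and the bonds that only change their order are not counted in it.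

Again reactant end, transition state, product end of the path: the labelled atoms' IAO charges, at B3LYP-D3(BJ)/def2-SVP, in e: C9 0.27, 0.17, 0.25; C3 -0.34, -0.21, -0.20; N7 -0.28, -0.14, -0.18; C4 0.24, 0.19, 0.17. C9 is the carbon of the aldehyde group, the atom that migrates along the chain, and the largest shift toward negative charge among the labelled atoms on the way to the transition state is C9's: 0.10 e. N7 is the hydrazone nitrogen that bears the terminal amino group, C3 is the methylene carbon beside the aldehyde, and these two atoms close the ring of the product; on the way to the transition state N7 and C3 have become more positive by 0.14 e and 0.13 e: the two largest such shifts among the labelled atoms. The Wiberg orders of an atom's own changing bonds, summed at the reactant end of the path, then at the transition state, then at the product end: C9 (C4-C9 and C3-C9): 1.00, 1.59, 1.00, with its highest value at the transition state; N7 (C3-N7 and C4-N7): 1.78, 1.62, 1.91, with its lowest value at the transition state; C3 (C3-N7 and C3-C9): 1.02, 1.25, 1.01, with its highest value at the transition state.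

For the shift of the formyl group through the four-atom ring of C3, C4, N7 and C9, the calculation gives an 84.3 kcal/mol barrier in electronic energy above the minimum at the reactant end of the path at ωB97M-V/def2-TZVP//B3LYP-D3(BJ)/def2-SVP in the gas phase.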